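Start with what the forecaster could see, and what not. It had the two drawn molecules, the list of bonds that change, and the question; it had no number from any calculation. You are in the same position for a moment, so look at the drawings with me. Partner A is `COC(=O)[C:5](C#N)=[N+:8]=[N-:1]`, which bears N1, C5 and N8, and partner B is `[CH2:6]=[CH:2]CC#N`, which bears C2 and C6. The whole step is `COC(=O)[C:5](C#N)=[N+:8]=[N-:1].N#CC[CH:2]=[CH2:6]>>COC(=O)[C@:5]1(C#N)[N:8]=[N:1][CH2:6][C@H:2]1CC#N`. In partner A, C5 bears an ester group and a cyano group and is joined to N8, which is joined to the terminal N1. In partner B, C6 is the methylene end of the alkene and C2 bears the cyanomethyl group. What has to happen? C5-C2 forms and N1-C6 forms, so a ring closes, and the product `COC(=O)[C@:5]1(C#N)[N:8]=[N:1][CH2:6][C@H:2]1CC#N` has a five-membered ring with C5 as a carbon that bears four non-hydrogen neighbours.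

How did the forecaster argue from there? The forecaster reasoned that the two acceptor groups on C5 make the diazo partner poor in electrons. It reasoned that they also gather its empty orbital on C5, which is probably mistaken, as in such a diazo compound that orbital lies mainly on the nitrogens. The alkene was thought to be neither rich nor strongly poor. The forecaster concluded that the filled orbital of the alkene and the empty orbital of the diazo partner would carry the main interaction. The carbon-carbon bond should then be the tighter of the two new contacts, and the nitrogen-carbon contact was expected to be clearly the longer one. The forecaster thought that the two substituents on C5 and the substituted alkene carbon would stretch the carbon-carbon contact somewhat. For the barrier, the forecaster argued that two acceptor groups should help, while an alkene without activation and a new quaternary centre should cost energy. Both new bonds were expected to be still long at the saddle point, with the pi systems only partly disturbed. From that the forecaster judged that the transition state would be central.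

Now to the calculation, geometry before energy. At the saddle point the reacting atoms form a ring of five atoms. How long is the carbon-carbon contact there? The optimised structure has C5-C2 measuring 2.26 Å at the transition state. On this length, the forecast of 2.30 Å for C5-C2 was 0.04 Å too long, which counts as a hit. And the other contact? Here you find N1-C6 measuring 2.04 Å. The forecast of 2.45 Å for N1-C6 was 0.41 Å too long. The guess that the carbon-carbon contact would be the tighter of the two did not hold. For scale, the finished ring shows C5-C2 measuring 1.56 Å at the product end of the path and N1-C6 measuring 1.47 Å.

Which orbitals face each other? In the computed frontier energies, the gap from the HOMO of partner A to the LUMO of partner B at B3LYP-D3(BJ)/def2-SVP, 7.2 eV, is larger than the gap from the HOMO of partner B to the LUMO of partner A at B3LYP-D3(BJ)/def2-SVP, 4.8 eV. Before you look at charge, a word on definitions: the charges are IAO charges and the bond orders are of Wiberg's kind, in the IAO basis, at B3LYP-D3(BJ)/def2-SVP. As to charge flow between the molecules, partner A has taken up 0.06 e of charge at the transition state.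

How high is the climb? You need a convention here: barriers are counted from the complex of the two partners; unless something else is named they are given in electronic energy, in the gas phase, at ωB97M-V/def2-TZVP//B3LYP-D3(BJ)/def2-SVP. It helps to look at the cost of bending each molecule into shape: the electronic distortion energy of partner B at B3LYP-D3(BJ)/def2-SVP in the gas phase, 10.3 kcal/mol, is smaller than that of partner A, 28.1 kcal/mol. Against that cost stands an electronic interaction energy of -22.4 kcal/mol between the two distorted partners at the transition state at B3LYP-D3(BJ)/def2-SVP in the gas phase. One figure for the climb is a barrier of 16.1 kcal/mol in electronic energy above the separated molecules at B3LYP-D3(BJ)/def2-SVP in the gas phase. The one to hold on to is a barrier of 28.4 kcal/mol in electronic energy above the complex of the two partners at ωB97M-V/def2-TZVP//B3LYP-D3(BJ)/def2-SVP in the gas phase. Set against this figure, the blind forecast of 18.0 kcal/mol for the barrier in electronic energy above the complex of the two partners at ωB97M-V/def2-TZVP//B3LYP-D3(BJ)/def2-SVP in the gas phase was 10.4 kcal/mol too low. Beyond the saddle point you reach the ring, with a reaction energy in electronic energy between the minima at the two ends of the path at ωB97M-V/def2-TZVP//B3LYP-D3(BJ)/def2-SVP in the gas phase that comes to -18.6 kcal/mol.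

One question is left: how far have the bonds come at the saddle point? For the two new bonds, C5-C2 stands at 36% of its change in bond order at the transition state, and N1-C6 stands at 45% of its change in bond order. The alkene bond appears as C2-C6 with a bond order of 1.48, and the diazo unit shows C5-N8 with a bond order of 1.14 and N8-N1 with a bond order of 2.25. On average the two forming bonds stand at 40% of their change in bond order. Where on the path does that place the saddle point: the blind forecast that the transition state would be central holds: this is a central transition state.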